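The question is what barrier and what transition state belong to the step `[H]/N=[C:3]1\N(O)[CH:7]1/[CH:4]=[N:6]/C>>[H]/N=[c:3]1\n(O)[cH:7][cH:4][n:6]1C`.

The forecaster could see the structures, the bonds that change, the level and the medium, but it could see no number of the calculation. In the drawn reactant C3, C7 and the nitrogen bearing the hydroxyl group form a three-membered ring. C3 also carries the exocyclic imino group, and C7 carries a side chain in which C4 is doubly bound to N6, the nitrogen bearing the methyl group. N6-C3 forms and C3-C7 breaks, so the three-membered ring opens and a five-membered ring closes. That new ring holds C3, N6, C4, C7 and the nitrogen bearing the hydroxyl group, and the imino group stays on C3.

The forecaster reasoned that C3 would migrate from C7 to N6 in one concerted shift. It reasoned that the small ring should make C3-C7 cheap to stretch. It expected lone-pair donation from the ring nitrogen to assist that stretching. The forecaster argued that the step should still demand real distortion, since N6 would have to swing into bonding range of C3 while C3 would still be partly attached to C7. The forecaster judged that this distortion would set the height of the barrier. The forecaster expected C3-C7 to be clearly stretched at the transition state and still unsevered. It expected the forming N6-C3 contact to be the longer of the two. The forecaster concluded that the transition state would be central.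

The calculation locates a saddle point with a single imaginary frequency of 706i cm-1, and along the path the bonds change in one stage. On the ring-opening side, the path has C3-C7 measuring 1.46 Å at the reactant end of the path and C3-C7 measuring 1.68 Å at the transition state. The forecast of 2.05 Å for C3-C7 is 0.37 Å longer than the calculated value. The ring-closing side appears with N6-C3 measuring 1.39 Å at the product end of the path and N6-C3 measuring 1.77 Å at the transition state. The forecast of 2.15 Å for N6-C3 is 0.38 Å longer than the calculated value.

How the charge is distributed and how far the bonds have come are the next questions, and by bond order is meant the Wiberg bond order in the IAO basis, by charge the IAO charge, at B3LYP-D3(BJ)/def2-SVP. At the nitrogen end of the new bond the path has a charge of -0.23 e on N6 at the reactant end of the path and a charge of -0.15 e on N6 at the transition state. At its carbon end stand a charge of 0.26 e on C3 at the reactant end of the path and a charge of 0.32 e on C3 at the transition state. Across the bond that breaks, the path has a charge of -0.08 e on C7 at the reactant end of the path and a charge of -0.18 e on C7 at the transition state. The saddle point carries an N6-C3 bond order of 0.55 and a C3-C7 bond order of 0.60. The two bonds around C4 stand at an N6-C4 bond order of 1.58 and a C7-C4 bond order of 1.25. N6-C3 has covered 50% of the way to its product bond order, and C3-C7 has covered 37% of the way to its product bond order. The two forming and breaking bonds have made 43% of their change in bond order on average. The blind forecast that the transition state would be central holds: the transition state is central.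

The height of the step is the remaining question. Unless something else is named, an energy here is an electronic energy at ωB97M-V/def2-TZVP on geometries from B3LYP-D3(BJ)/def2-SVP in the gas phase, and a barrier is counted from the minimum at the reactant end of the path. The whole step comes out with a -50.8 kcal/mol reaction energy in electronic energy between the minima at the two ends of the path at ωB97M-V/def2-TZVP//B3LYP-D3(BJ)/def2-SVP in the gas phase. For the climb, the calculation gives a barrier of 43.2 kcal/mol in electronic energy above the minimum at the reactant end of the path at ωB97M-V/def2-TZVP//B3LYP-D3(BJ)/def2-SVP in the gas phase. The blind forecast of 28.0 kcal/mol for the barrier in electronic energy above the minimum at the reactant end of the path at ωB97M-V/def2-TZVP//B3LYP-D3(BJ)/def2-SVP in the gas phase lies 15.2 kcal/mol under the calculated value.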